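In `COC(=O)[C:3]1=[C:9](C=O)[C@@H:8]2CC[C@H:7]1[C:6]2=[O:2]>>COC(=O)[C:3]1=[CH:7]CC[CH:8]=[C:9]1C=O.[C-:6]#[O+:2]`, the two bonds that must break are C8-C6 and C7-C6, the single bonds that hold the carbonyl carbon C6 between C8 and C7. The drawing shows no bond forming between atoms that were apart in the reactant. The reactant is a ketone that also carries an aldehyde and an ester. C6, double-bonded to O2, spans C7 and C8, and each of these two carbons bears one hydrogen. C7 and C8 are joined a second way by a chain of two methylene groups, and a third way through C3 and C9, which share a carbon-carbon double bond. C3, bonded to C7, carries the methyl ester group through the ester's carbonyl carbon; C9, bonded to C8, carries the formyl group. C6 departs with O2 as carbon monoxide, drawn with a triple bond and opposite formal charges on its two atoms. C8-C9 and C3-C7 each rise to a double bond, and C9-C3 drops to a single bond. The organic product has one ring of six atoms, in which two carbon-carbon double bonds are linked by a single bond.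

For this reaction's class there is a card (the numbers of one class's reactions, counted together), made from 53 reactions that we computed ourselves; as drawn, each is a cheletropic loss of carbon monoxide from a cyclic ketone to a diene; without exception they start from a norborn-2-en-7-one with hydrogen or a methoxy, methoxycarbonyl, methyl, phenyl or trifluoromethyl group on a double-bond carbon of the ring; in all they have 14 to 20 non-hydrogen atoms. From member to member of the card the group on the other double-bond carbon changes. Measured from the minimum at the reactant end of the path, every barrier here is an electronic energy at ωB97M-V/def2-TZVP//B3LYP-D3(BJ)/def2-SVP in the gas phase. On the card the middle eight tenths of the barriers run from 36.0 kcal/mol to 39.9 kcal/mol, around a median of 37.9 kcal/mol. The card's test on itself: each member is left out in turn and given the median of the others; the mean absolute error is 1.2 kcal/mol, and 81% of the estimates lie within two kcal/mol. The estimate for this reaction is 37.9 kcal/mol: the median of the members beside it. The calculation on this reaction itself puts the barrier at 36.6 kcal/mol. This reaction's barrier falls inside the span of eight of ten of the card's barriers. The estimate is 1.3 kcal/mol too high; this miss is about as large as the card's mean error, 1.2 kcal/mol. The card tells the two breaking bonds by their length: in each of its reactions the shorter one and the longer one; at the saddle point, the shorter breaking bond (C8-C6 here) measures 2.03 Å to 2.10 Å in eight of ten of the card's reactions, 2.07 Å by the card's estimate and 2.10 Å in the calculation; the longer breaking bond (C7-C6 here) measures 2.11 Å to 2.23 Å in eight of ten of the card's reactions, 2.14 Å by the card's estimate and 2.14 Å in the calculation.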